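`CC(=O)/[CH:7]=[N+:1](/C)[O-:9].c1cncc([C:4]#[CH:8])c1`

Five atoms make up the ring in which the bonds change: C7, N1 and O9 on one side, C4 and C8 on the other. Any claim about them has to start from the structures, so the drawing comes next. The reaction as drawn is `CC(=O)/[CH:7]=[N+:1](/C)[O-:9].c1cncc([C:4]#[CH:8])c1>>CC(=O)[C@H:7]1[N:1](C)[O:9][CH:8]=[C:4]1c1cccnc1`. As drawn, from left to right, this step is a 1,3-dipolar cycloaddition of a nitrone to an alkyne.

Check the left-hand side atom by atom. In the nitrone, C7 carries a hydrogen and the acetyl group and is joined by a double bond to N1. N1 bears a methyl group and O9, with a positive formal charge on N1 and a negative one on O9. In the alkyne, C4 carries the pyridine ring and is joined by a triple bond to C8, which bears a hydrogen.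

Now the right-hand side, with the same suspicion. C7 is bonded to C4, and O9 is bonded to C8. These are the two new bonds, C7-C4 and O9-C8, and they close the ring. C7-N1 drops to a single bond. C4-C8 drops to a double bond. N1 and O9 carry no formal charge on this side. The acetyl group stays on C7 and the pyridine ring stays on C4, both outside the ring.

For energies and distances the path itself has to be followed, from the reactant end to the product end. The level is B3LYP-D3(BJ)/def2-SVP in the gas phase, the energies are given in electronic energy and a barrier is counted from the complex of the two partners, unless something else is named. By bond order is meant the Wiberg bond order in the IAO basis. The path has a single stage.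

Take C7 and C4, and O9 and C8, on the climb: how far apart are they, and what does the energy stand at? 24% into the stretch of the path in which the bonds change, the electronic energy at B3LYP-D3(BJ)/def2-SVP in the gas phase stands at 14.3 kcal/mol above the complex of the two partners; C7-C4 is 2.52 Å long (bond order 0.12), O9-C8 is 2.13 Å long (0.22).

A saddle point has to be located, and its place on the path is worth checking: where does the transition state lie? 41% of the stretch of the path in which the bonds change lies before the transition state.

What does it cost to reach it? The calculation gives a barrier that comes to 17.3 kcal/mol above the complex of the two partners, in electronic energy at B3LYP-D3(BJ)/def2-SVP in the gas phase. Beside it stands a barrier that comes to 19.3 kcal/mol above the complex of the two partners, in electronic energy at ωB97M-V/def2-TZVP//B3LYP-D3(BJ)/def2-SVP in the gas phase.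

The carbonyl group on C7 is s-trans at the transition state: its oxygen lies on the side of its bond to C7 away from the double bond C7-N1.

And how far have the bond changes come at that saddle point? Judged by how far the bond changes have come at the transition state, 33% on average (under 40% early, over 60% late), the transition state is early; the per cent of the stretch says where it lies on the way, which is another measure.

Past the transition state, what has become of C7-C4 and O9-C8? 97% into the stretch of the path in which the bonds change, the electronic energy at B3LYP-D3(BJ)/def2-SVP in the gas phase stands at 25.3 kcal/mol below the complex of the two partners; C7-C4 is 1.61 Å long (bond order 0.90), O9-C8 is 1.39 Å long (1.04). At 97% of that stretch the path is not yet at its end: the energy there lies 14.0 kcal/mol above the minimum at the product end of the path. The step has a reaction energy that comes to -39.3 kcal/mol between the minima at the two ends of the path, in electronic energy at B3LYP-D3(BJ)/def2-SVP in the gas phase.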